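`C[C:1](=O)[O:3]/[CH:5]=[CH:4]\[CH:9]=[N:2]\c1ccc(C(F)(F)F)cc1`

Two bonds are in question, N2-C1 and O3-C1, in the reaction `C[C:1](=O)[O:3]/[CH:5]=[CH:4]\[CH:9]=[N:2]\c1ccc(C(F)(F)F)cc1>>C[C:1](=O)[N:2](c1ccc(C(F)(F)F)cc1)/[CH:9]=[CH:4]\[CH:5]=[O:3]`.

The step drawn here, read from left to right, is a 1,5-shift of an acyl group from oxygen to nitrogen.

On the reactant side stands an enol ester. C1 is the carbonyl carbon of an acetyl group: it carries a methyl group and a carbonyl oxygen, and its remaining single bond is to O3. O3 is bonded on its other side to C5, and C5 is joined by a double bond to C4. C4 is bonded to C9, which bears one hydrogen and is joined by a double bond to N2, the nitrogen of an imine. The other partner of N2 is a phenyl ring with a trifluoromethyl group in the para position. O3 and C9 stand cis across the double bond between C5 and C4.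

On the product side stands a molecule that is both an amide and an aldehyde. N2-C1 is the new bond, and O3-C1 is gone. N2 has three single bonds, to the acetyl carbon C1, to C9 and to the phenyl ring. N2-C9 drops to a single bond, and C9-C4 rises to a double bond. C4-C5 drops to a single bond, and C5-O3 rises to a double bond. O3 is now the oxygen of the aldehyde group, and C5 is its carbon, bearing one hydrogen. N2 and C5 stand cis across the double bond between C9 and C4.

Reaction energies are differences between the reactant and the product, each at its lowest located minimum; all energies are electronic energies in the gas phase; both levels are run on one set of geometries, from B3LYP-D3(BJ)/def2-SVP.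

At B3LYP/def2-SVP this step's reaction energy is 4.3 kcal/mol; at B3LYP-D3(BJ)/def2-SVP it is -0.9 kcal/mol; that is a shift of -5.2 kcal/mol; the two levels give the reaction energy opposite signs.

Over 156 counted steps of this class, the median shift is -2.9 kcal/mol and eight of ten fall between -5.6 kcal/mol and -1.0 kcal/mol; this step, one of those counted, lies inside that span.

For a further step in this class, the reaction energy at B3LYP-D3(BJ)/def2-SVP is estimated as the one at B3LYP/def2-SVP less 2.9 kcal/mol, give or take 2.7 kcal/mol (how far the span above reaches from its median); the margin is on the shift between the two levels alone, not on how accurate either level is.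

On this step: 4.3 kcal/mol less 2.9 kcal/mol gives 1.4 kcal/mol; the value computed at B3LYP-D3(BJ)/def2-SVP is -0.9 kcal/mol; 2.3 kcal/mol apart, inside the margin.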